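Both reactions start from the same diene, `C=CC(=C)Cl`, and in both a carbonyl group adds across the two ends of that diene. The acetoxymethyl member runs as `Cl[C:6]([CH:1]=[CH2:8])=[CH2:2].CC(=O)OC[CH:9]=[O:7]>>CC(=O)OC[C@H:9]1[CH2:8][CH:1]=[C:6](Cl)[CH2:2][O:7]1`, and the difluoromethyl member runs as `Cl[C:6]([CH:1]=[CH2:8])=[CH2:2].FC(F)[CH:9]=[O:7]>>FC(F)[C@@H:9]1[CH2:8][CH:1]=[C:6](Cl)[CH2:2][O:7]1`. Two bonds form in each, C8-C9 and C2-O7, and the product holds a ring of six atoms with O7 in it. On the way, C9-O7 drops to a single bond, C8-C1 drops to a single bond, C6-C2 drops to a single bond, and C1-C6 rises to a double bond.

What differs? Only the group on C9, acetoxymethyl in one member and difluoromethyl in the other. C9 gains a bond in the reaction: the varied group stands directly on a reacting atom. Does that change touch the barrier, and by how much? Does it reach the bond at C9 alone, or also the new bond on the oxygen next to C9?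

The barrier comes first. The setting, unless another is named: electronic energy, ωB97M-V/def2-TZVP//B3LYP-D3(BJ)/def2-SVP, the gas phase, with a barrier measured from the separated molecules. For the pair in question, going from the difluoromethyl member to the acetoxymethyl member raises the barrier in electronic energy above the separated molecules at ωB97M-V/def2-TZVP//B3LYP-D3(BJ)/def2-SVP in the gas phase by 4.9 kcal/mol, from 21.6 kcal/mol to 26.5 kcal/mol.

What do the two transition states look like? In each member the reacting atoms form a ring of six atoms, and the shape is exo, with the varied group as reference.

The changed group stands on C9, one of the two atoms of C8-C9. How long is this forming bond in each member? C8-C9 at the transition state of the difluoromethyl member, 2.08 Å, is longer than that bond at the transition state of the acetoxymethyl member, 2.04 Å.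

The other new bond, C2-O7, runs from the oxygen next to C9 to the opposite end of the diene. How long is it in each member? The optimised structures have C2-O7 at 2.03 Å at the transition state of the acetoxymethyl member and C2-O7 at 2.06 Å at the transition state of the difluoromethyl member.

Where on the path does each transition state stand? For the description of the reacting atoms, the charges are IAO charges and the bond orders are of Wiberg's kind, in the IAO basis, at B3LYP-D3(BJ)/def2-SVP. Along the path from the separated molecules to the ring, the transition state of the acetoxymethyl member is central, and the transition state of the difluoromethyl member is early.

What charge do the four atoms of the new bonds carry? In the calculation, the two members are about the same in the charge on C8, the charge on C2, the charge on C9 and the charge on O7, all at the transition state.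

Where does each step end, once the ring has closed? On the product side, the reaction energy in electronic energy between the separate, relaxed molecules of the two sides at ωB97M-V/def2-TZVP//B3LYP-D3(BJ)/def2-SVP in the gas phase for the difluoromethyl member, -34.3 kcal/mol, is lower than that for the acetoxymethyl member, -28.6 kcal/mol.

How do the two barriers compare at the method of the geometries themselves? The barrier in electronic energy above the separated molecules at B3LYP-D3(BJ)/def2-SVP in the gas phase for the acetoxymethyl member, 19.6 kcal/mol, is higher than that for the difluoromethyl member, 15.0 kcal/mol.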